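`O[CH3:3].O=[C:7]=[N:1][C-:2]=[NH2+:9]`

Two bonds have to be made, C2-H3 and C3-C7, and one has to be broken, C3-H3. The partners are methanol, `O[CH3:3]`, and the chain `O=[C:7]=[N:1][C-:2]=[NH2+:9]`; the product is `O=[C:7](/[N:1]=[CH:2]/[NH2:9])[CH2:3]O`. As drawn, C2 of the chain carries a formal negative charge and N9 beside it a formal positive charge, while C7 is the middle carbon of the cumulated end, joined to N1 and to an oxygen atom. Methanol gives up H3 from its carbon C3, and the hydroxyl group stays on C3 throughout. H3 ends on C2 and C3 ends on C7. In the drawn product both formal charges are gone, N9 is a plain amino group, C2-N1 rises to a double bond, C7-N1 drops to a single bond, and C7 keeps its carbonyl oxygen. At the saddle point, five of the six named atoms form a ring, and one bond that changes lies outside that ring. All of this takes place in the same step.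

How high is the barrier of this step, and how does the number depend on the level that is named with it? The convention comes in at this point: unless something else is named, an energy here is an electronic energy at B3LYP-D3(BJ)/def2-SVP in the gas phase, and a barrier is counted from the separated molecules. The optimised saddle point and its minima yield a barrier of 25.0 kcal/mol in electronic energy above the separated molecules at B3LYP-D3(BJ)/def2-SVP in the gas phase. Every other level is a single point on these optimised structures. What does the same basis set give when the name of the level is otherwise changed? The answer is a barrier of 29.1 kcal/mol in electronic energy above the separated molecules at B3LYP/def2-SVP//B3LYP-D3(BJ)/def2-SVP in the gas phase; going from B3LYP-D3(BJ)/def2-SVP to B3LYP/def2-SVP//B3LYP-D3(BJ)/def2-SVP, in electronic energy in the gas phase, raises the barrier, counted from the separated molecules, by 4.1 kcal/mol. Next come the two levels with the other basis set. One of them returns a barrier of 31.4 kcal/mol in electronic energy above the separated molecules at M06-2X/def2-TZVP//B3LYP-D3(BJ)/def2-SVP in the gas phase, and going from B3LYP-D3(BJ)/def2-SVP to M06-2X/def2-TZVP//B3LYP-D3(BJ)/def2-SVP, in electronic energy in the gas phase, raises the barrier, counted from the separated molecules, by 6.4 kcal/mol. The remaining level has a barrier of 31.0 kcal/mol in electronic energy above the separated molecules at ωB97M-V/def2-TZVP//B3LYP-D3(BJ)/def2-SVP in the gas phase, and going from B3LYP-D3(BJ)/def2-SVP to ωB97M-V/def2-TZVP//B3LYP-D3(BJ)/def2-SVP, in electronic energy in the gas phase, raises the barrier, counted from the separated molecules, by 6.0 kcal/mol.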